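`[H]/N=[CH:6]/[C:8](=[CH:3]\C(=C)C)[NH2:2]`

Bonds first, by label. C3-C6 forms and C8-C6 breaks. That is the whole skeletal change, and it amounts to the imine carbon C6 moving from C8 over to its neighbour C3. The reactant is `[H]/N=[CH:6]/[C:8](=[CH:3]\C(=C)C)[NH2:2]` and the product is `[H]/N=[CH:6]/[CH:3](C(=C)C)[C-:8]=[NH2+:2]`.

Reading the reactant as drawn: C8 carries the amino nitrogen N2, the imine carbon C6, and a double bond to C3. C3 in turn carries the isopropenyl group. In the product C6 sits on C3, which still holds the isopropenyl group and now has four single bonds. C8 is left with two neighbours only, C3 and N2. The drawing gives C8 a negative formal charge and N2 a positive one. C8-C3 drops to a single bond, and C8-N2 rises to a double bond. The imine group itself and the isopropenyl group are drawn the same on both sides.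

At the saddle point the reacting atoms C3, C6 and C8 form a ring of three atoms. This is the ring of the saddle point alone.

Note to self on how the numbers are built. The saddle point and the minima on both sides were optimised once, at B3LYP-D3(BJ)/def2-SVP; every other level is a single point on those geometries.

Questions to carry forward. How high is the climb for a carbon group shifting between adjacent carbons like this? How does the number move when the functional and the basis set are swapped on those geometries? And what does the product, with its charges drawn on C8 and N2, cost against the reactant?

Convention before any energy: barriers are counted from the minimum at the reactant end of the path; unless something else is named they are given in electronic energy, in the gas phase, at B3LYP-D3(BJ)/def2-SVP.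

For the barriers, on the geometries optimised at B3LYP-D3(BJ)/def2-SVP, the saddle point's and those of the minima on both sides, the barrier in electronic energy above the minimum at the reactant end of the path in the gas phase comes to 61.2 kcal/mol at B3LYP/def2-SVP, 61.7 kcal/mol at M06-2X/def2-TZVP, 62.3 kcal/mol at ωB97M-V/def2-TZVP and 61.5 kcal/mol at B3LYP-D3(BJ)/def2-SVP.

Now the reaction energies, same order of levels. At the geometry's own level the calculation gives a reaction energy of 36.9 kcal/mol in electronic energy between the minima at the two ends of the path at B3LYP-D3(BJ)/def2-SVP in the gas phase. Leaving off the dispersion term, the calculation gives a reaction energy of 37.0 kcal/mol in electronic energy between the minima at the two ends of the path at B3LYP/def2-SVP//B3LYP-D3(BJ)/def2-SVP in the gas phase. The next functional yields a reaction energy of 35.5 kcal/mol in electronic energy between the minima at the two ends of the path at M06-2X/def2-TZVP//B3LYP-D3(BJ)/def2-SVP in the gas phase. The remaining one yields a reaction energy of 33.5 kcal/mol in electronic energy between the minima at the two ends of the path at ωB97M-V/def2-TZVP//B3LYP-D3(BJ)/def2-SVP in the gas phase.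

Then the shifts of the barrier against the geometry's own level. By the calculation, going from B3LYP-D3(BJ)/def2-SVP to B3LYP/def2-SVP//B3LYP-D3(BJ)/def2-SVP, in electronic energy in the gas phase, moves the barrier, counted from the minimum at the reactant end of the path, by 0.3 kcal/mol, which counts as about the same. Next in line, going from B3LYP-D3(BJ)/def2-SVP to M06-2X/def2-TZVP//B3LYP-D3(BJ)/def2-SVP, in electronic energy in the gas phase, moves the barrier, counted from the minimum at the reactant end of the path, by 0.2 kcal/mol, which counts as about the same. For the remaining level, going from B3LYP-D3(BJ)/def2-SVP to ωB97M-V/def2-TZVP//B3LYP-D3(BJ)/def2-SVP, in electronic energy in the gas phase, moves the barrier, counted from the minimum at the reactant end of the path, by 0.8 kcal/mol, which counts as about the same.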